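The ring of atoms in which the bonds change can be read from the labelled reaction `c1csc(/[CH:6]=[CH:5]/[CH:4]=[CH2:9])c1.C/[CH:1]=[CH:2]\C=O>>C[C@H:1]1[CH2:9][CH:4]=[CH:5][C@@H:6](c2cccs2)[C@H:2]1C=O`. At the saddle point the reacting atoms form a ring of six atoms: C9, C4, C5, C6, C2 and C1, named in their sequence around it. As drawn, from left to right, this step is a Diels-Alder reaction. C9 and C6 are the two ends of the four-carbon chain, and C6 carries the thiophene ring. C1 carries the methyl group, and C2 carries the formyl group. C9-C1 forms. C6-C2 forms. In the drawn product, C4-C5 rises to a double bond, C9-C4 drops to a single bond, C5-C6 drops to a single bond and C1-C2 drops to a single bond. The saddle point under discussion is endo, with formyl as the reference group, and s-cis at the carbonyl group on C2.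

This saddle point and the minima on both sides were optimised at B3LYP-D3(BJ)/def2-SVP, and every other level discussed here is a single point on those geometries. What height does the barrier take at the geometries' own level? What does passing to each other level do to that number, in which direction and by how much? For the discussion that follows, here the level is B3LYP-D3(BJ)/def2-SVP in the gas phase, energies are told in electronic energy and a barrier is measured from the separated molecules, save where something else is named.

Consider the shifts before the barriers themselves. With the functional kept and the basis set changed, from B3LYP-D3(BJ)/def2-SVP to B3LYP-D3(BJ)/def2-TZVP//B3LYP-D3(BJ)/def2-SVP the barrier, counted from the separated molecules, rises by 3.2 kcal/mol; both barriers are in electronic energy in the gas phase. With the basis set kept and the functional changed, from B3LYP-D3(BJ)/def2-SVP to ωB97X-D/def2-SVP//B3LYP-D3(BJ)/def2-SVP the barrier, counted from the separated molecules, rises by 4.3 kcal/mol; both barriers are in electronic energy in the gas phase. With both changed, from B3LYP-D3(BJ)/def2-SVP to ωB97X-D/def2-TZVP//B3LYP-D3(BJ)/def2-SVP the barrier, counted from the separated molecules, rises by 7.2 kcal/mol; both barriers are in electronic energy in the gas phase. The remaining level brings in a third basis set: from B3LYP-D3(BJ)/def2-SVP to ωB97X-D/6-311+G(d,p)//B3LYP-D3(BJ)/def2-SVP the barrier, counted from the separated molecules, rises by 5.4 kcal/mol; both barriers are in electronic energy in the gas phase.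

What, then, are the barriers, level by level? The reference value for this saddle point is a barrier of 10.5 kcal/mol above the separated molecules, in electronic energy at B3LYP-D3(BJ)/def2-SVP in the gas phase. Taking the levels in the same sequence, the calculation next gives a barrier of 13.7 kcal/mol above the separated molecules, in electronic energy at B3LYP-D3(BJ)/def2-TZVP//B3LYP-D3(BJ)/def2-SVP in the gas phase. The second functional, on the basis set of the geometries, yields a barrier of 14.8 kcal/mol above the separated molecules, in electronic energy at ωB97X-D/def2-SVP//B3LYP-D3(BJ)/def2-SVP in the gas phase. Next in the sequence stands a barrier of 17.7 kcal/mol above the separated molecules, in electronic energy at ωB97X-D/def2-TZVP//B3LYP-D3(BJ)/def2-SVP in the gas phase. The remaining entry in the series is a barrier of 15.9 kcal/mol above the separated molecules, in electronic energy at ωB97X-D/6-311+G(d,p)//B3LYP-D3(BJ)/def2-SVP in the gas phase.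

How far apart do the two sides of the step lie? The reference value here is a -34.5 kcal/mol reaction energy between the separate, relaxed molecules of the two sides, in electronic energy at B3LYP-D3(BJ)/def2-SVP in the gas phase. In the same sequence, the calculation next gives a -27.3 kcal/mol reaction energy between the separate, relaxed molecules of the two sides, in electronic energy at B3LYP-D3(BJ)/def2-TZVP//B3LYP-D3(BJ)/def2-SVP in the gas phase. The second functional, on the basis set of the geometries, yields a -44.5 kcal/mol reaction energy between the separate, relaxed molecules of the two sides, in electronic energy at ωB97X-D/def2-SVP//B3LYP-D3(BJ)/def2-SVP in the gas phase. Next in the sequence stands a -37.7 kcal/mol reaction energy between the separate, relaxed molecules of the two sides, in electronic energy at ωB97X-D/def2-TZVP//B3LYP-D3(BJ)/def2-SVP in the gas phase. The series closes with a -40.3 kcal/mol reaction energy between the separate, relaxed molecules of the two sides, in electronic energy at ωB97X-D/6-311+G(d,p)//B3LYP-D3(BJ)/def2-SVP in the gas phase.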